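`C[S@:8]([CH2:5][C:2](Cl)=[CH2:3])=[N:1]C(=O)c1ccc([N+](=O)[O-])cc1`

Notes to self, read the structures before touching any number. Sulfur S8 carries a methyl group, a double bond to N1, and an allyl arm through C5. N1 carries the para-nitrobenzoyl group. In the arm, C5 is attached to C2, C2 holds the chlorine, and C3 is the terminal methylene on C2. The step as drawn: `C[S@:8]([CH2:5][C:2](Cl)=[CH2:3])=[N:1]C(=O)c1ccc([N+](=O)[O-])cc1>>C[S:8][N:1](C(=O)c1ccc([N+](=O)[O-])cc1)[CH2:3][C:2](Cl)=[CH2:5]`. Reading across the arrow, C3-N1 forms and C5-S8 breaks. In the allyl part, C2-C5 rises to a double bond and C3-C2 drops to a single bond; at sulfur, N1-S8 also drops to a single bond. The methyl group stays on sulfur, the acyl group stays on nitrogen and the chlorine stays on C2.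

The step drawn here, read from left to right, is a [2,3] rearrangement of an allyl sulfilimine to an N-allyl sulfenamide.

The saddle point and the minima on both sides were optimised at B3LYP-D3(BJ)/def2-SVP, and every other level here is a single point on those geometries. How high is the barrier for this step? How far does that number differ from level to level, and in which direction? Energies are given in electronic energy at B3LYP-D3(BJ)/def2-SVP in the gas phase and a barrier is counted from the reactant at its lowest located minimum, unless something else is named.

I note the calculation's shifts ahead of the barriers themselves, one level at a time. Two of the levels carry the same functional name, with two different basis sets. From B3LYP-D3(BJ)/def2-SVP to B3LYP/6-31G(d)//B3LYP-D3(BJ)/def2-SVP the barrier, counted from the reactant at its lowest located minimum, rises by 4.3 kcal/mol (this shift includes the effect of dropping the dispersion correction); both barriers are in electronic energy in the gas phase. For the second basis set, from B3LYP-D3(BJ)/def2-SVP to B3LYP/def2-SVP//B3LYP-D3(BJ)/def2-SVP the barrier, counted from the reactant at its lowest located minimum, rises by 3.3 kcal/mol; both barriers are in electronic energy in the gas phase. Then come two other functional names, both on the basis set of the geometry's own level. From B3LYP-D3(BJ)/def2-SVP to PBE0-D3(BJ)/def2-SVP//B3LYP-D3(BJ)/def2-SVP the barrier, counted from the reactant at its lowest located minimum, rises by 3.7 kcal/mol; both barriers are in electronic energy in the gas phase. The last of the shifts in my notes: from B3LYP-D3(BJ)/def2-SVP to ωB97X-D/def2-SVP//B3LYP-D3(BJ)/def2-SVP the barrier, counted from the reactant at its lowest located minimum, rises by 6.6 kcal/mol; both barriers are in electronic energy in the gas phase.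

Now the barriers themselves, in the same order. The geometry's own level stands at the head of the run. On the geometries optimised at B3LYP-D3(BJ)/def2-SVP, the saddle point's and those of the minima on both sides, the barrier in electronic energy above the reactant at its lowest located minimum in the gas phase comes to 14.4 kcal/mol at B3LYP-D3(BJ)/def2-SVP, 18.7 kcal/mol at B3LYP/6-31G(d), 17.7 kcal/mol at B3LYP/def2-SVP, 15.4 kcal/mol at B3LYP-D3(BJ)/6-31G(d), 18.1 kcal/mol at PBE0-D3(BJ)/def2-SVP and 21.0 kcal/mol at ωB97X-D/def2-SVP.

One more question for the same levels: where does the product lie against the reactant? The run opens with a reaction energy of -23.2 kcal/mol between the reactant and the product, each at its lowest located minimum, in electronic energy at B3LYP-D3(BJ)/def2-SVP in the gas phase. Then comes a reaction energy of -18.0 kcal/mol between the reactant and the product, each at its lowest located minimum, in electronic energy at B3LYP/6-31G(d)//B3LYP-D3(BJ)/def2-SVP in the gas phase. Next stands a reaction energy of -21.0 kcal/mol between the reactant and the product, each at its lowest located minimum, in electronic energy at B3LYP/def2-SVP//B3LYP-D3(BJ)/def2-SVP in the gas phase. After that comes a reaction energy of -20.2 kcal/mol between the reactant and the product, each at its lowest located minimum, in electronic energy at B3LYP-D3(BJ)/6-31G(d)//B3LYP-D3(BJ)/def2-SVP in the gas phase. The calculation then has a reaction energy of -22.8 kcal/mol between the reactant and the product, each at its lowest located minimum, in electronic energy at PBE0-D3(BJ)/def2-SVP//B3LYP-D3(BJ)/def2-SVP in the gas phase. The run ends with a reaction energy of -25.3 kcal/mol between the reactant and the product, each at its lowest located minimum, in electronic energy at ωB97X-D/def2-SVP//B3LYP-D3(BJ)/def2-SVP in the gas phase. Outside that comparison, ωB97M-V/def2-TZVP, which benchmarks usually find more accurate, gives this step a barrier of 26.1 kcal/mol and a reaction energy of -16.2 kcal/mol on the same geometries.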